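`C[C:6](=[C:2]=[O:9])/[C:4](O)=[CH:5]\C`

Two bonds have to be made: C4-C2 forms and C6-C5 forms. Nothing on the list of changes breaks outright. The starting structure is `C[C:6](=[C:2]=[O:9])/[C:4](O)=[CH:5]\C`, where C6 carries a methyl group and is doubly bonded to C2, which in turn is doubly bonded to O9; next to C6 stands C4, which bears the hydroxyl group and is doubly bonded to C5. The product is `C[C:6]12[C:2](=[O:9])[C:4]1(O)[CH:5]2C`. As drawn, C4-C5 drops to a single bond and C6-C2 drops to a single bond, while C2 keeps its double bond to O9. In the product C6 and C4 are each joined to both C2 and C5, so two three-membered rings share the bond between C6 and C4.

What has to be known about the saddle point? Its shape is the opening item: the reacting atoms there form a ring of four atoms. Its geometry, and those of the minima on both sides, were optimised at B3LYP-D3(BJ)/def2-SVP in the gas phase; every other level named below is a single point on those structures.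

How high is the climb, and how does the figure depend on the level that is asked? A convention must be fixed before any energy is quoted: barriers are counted from the minimum at the reactant end of the path; unless something else is named they are given in electronic energy, in the gas phase, at B3LYP-D3(BJ)/def2-SVP.

What happens to the barrier when the dispersion term is left out of the energy? According to the calculation, going from B3LYP-D3(BJ)/def2-SVP to B3LYP/def2-SVP//B3LYP-D3(BJ)/def2-SVP, in electronic energy in the gas phase, moves the barrier, counted from the minimum at the reactant end of the path, by 0.1 kcal/mol, which counts as about the same.

And what happens on changing to the third level? Here going from B3LYP-D3(BJ)/def2-SVP to M06-2X/def2-TZVP//B3LYP-D3(BJ)/def2-SVP, in electronic energy in the gas phase, moves the barrier, counted from the minimum at the reactant end of the path, by 0.9 kcal/mol, which counts as about the same.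

With the shifts known, what are the heights themselves? In the same order of levels, keeping the structures of the saddle point and of the minima on both sides as B3LYP-D3(BJ)/def2-SVP gave them, the barrier in electronic energy above the minimum at the reactant end of the path in the gas phase is 56.6 kcal/mol at B3LYP-D3(BJ)/def2-SVP, 56.7 kcal/mol at B3LYP/def2-SVP and 55.7 kcal/mol at M06-2X/def2-TZVP.

Where does the product end of the path lie? The geometry's own level yields a reaction energy of 16.4 kcal/mol in electronic energy between the minima at the two ends of the path at B3LYP-D3(BJ)/def2-SVP in the gas phase. The single point that comes next has a reaction energy of 15.4 kcal/mol in electronic energy between the minima at the two ends of the path at B3LYP/def2-SVP//B3LYP-D3(BJ)/def2-SVP in the gas phase. The remaining single point comes out with a reaction energy of 14.7 kcal/mol in electronic energy between the minima at the two ends of the path at M06-2X/def2-TZVP//B3LYP-D3(BJ)/def2-SVP in the gas phase.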